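Which groups sit on or next to the reacting atoms in `N#CC[N:2]=[N+:8]=[N-:5].CC[C:1]#[CH:4]>>CC[c:1]1[n:2](CC#N)[n:8][n:5][cH:4]1`? The step drawn here, read from left to right, is a 1,3-dipolar cycloaddition of an azide to an alkyne.

The azide carries a cyanomethyl group on N2: a methylene carbon joins N2 to the cyano group. N2 is one end of a chain of three nitrogens, N2, N8 and N5, drawn with a double bond between each pair of neighbours, a positive formal charge on N8 and a negative one on N5. The alkyne is a terminal one: C4 carries a hydrogen, and C1 carries an ethyl group.

Which bonds are new on the product side? N2-C1 forms, joining the nitrogen that holds the cyanomethyl group to the carbon that holds the ethyl group. N5-C4 forms at the other end of each partner, joining the terminal nitrogen to the carbon that holds the hydrogen.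

What is gone? The triple bond between C1 and C4 is gone, and so are the two drawn double bonds of the nitrogen chain; each of these three pairs of atoms is now joined by a bond of the ring.

What is the product? `CCc1cnnn1CC#N` is a neutral triazole, a five-membered ring of three nitrogens and two carbons. Its two substituents stand on neighbouring ring atoms.

The geometries come from B3LYP-D3(BJ)/def2-SVP and stay the same at both levels; by reaction energy is meant the difference between the separate, relaxed molecules of the two sides; the comparison is of electronic energies in the gas phase. This step's reaction energy reads -71.1 kcal/mol at M06-2X/def2-TZVP and -74.2 kcal/mol at ωB97M-V/def2-TZVP; that is a shift of -3.1 kcal/mol. Over 427 counted steps of this class, shifts run from -4.5 kcal/mol to -3.1 kcal/mol in eight cases of ten, with a median of -3.5 kcal/mol; this step is among those counted and lies at the upper end of that span. Given a further step of the class, the estimate of the reaction energy at ωB97M-V/def2-TZVP is the value at M06-2X/def2-TZVP less 3.5 kcal/mol, with a margin of 1.0 kcal/mol, that span's farthest reach from its median; such a margin covers the move from one level to the other and says nothing of the error left at the second. For this step the rule yields -71.1 kcal/mol less 3.5 kcal/mol, that is -74.6 kcal/mol; the value computed at ωB97M-V/def2-TZVP is -74.2 kcal/mol, a gap of 0.4 kcal/mol, inside the margin.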